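The phenylsulfonyl member: `O=S(=O)(c1ccccc1)[N:3]=[N+:2]=[N-:7].O=C[CH:1]=[CH2:9]>>O=C[C@H:1]1[N:7]=[N:2][N:3](S(=O)(=O)c2ccccc2)[CH2:9]1`

The 4-chlorophenyl member: `Clc1ccc([N:3]=[N+:2]=[N-:7])cc1.O=C[CH:1]=[CH2:9]>>O=C[C@H:1]1[N:7]=[N:2][N:3](c2ccc(Cl)cc2)[CH2:9]1`

One class holds both reactions shown: taken from left to right as drawn, either one is a 1,3-dipolar cycloaddition of an azide to an alkene.

Both reactions take the same alkene, `[CH2:9]=[CH:1]C=O`, in which C9 is a terminal methylene carbon, C1 carries a formyl group, and a double bond joins C9 to C1. Both also take an azide whose three nitrogens form the chain N3, N2, N7, with N7 at the free end and N3 bound to the group that varies. On the left-hand side of each reaction stand these two separate molecules: the azide `[N-:7]=[N+:2]=[N:3]S(=O)(=O)c1ccccc1` with the alkene in the phenylsulfonyl member, the azide `[N-:7]=[N+:2]=[N:3]c1ccc(Cl)cc1` with the alkene in the 4-chlorophenyl member. On each right-hand side stands a single molecule, `O=C[C@@H:1]1[CH2:9][N:3](S(=O)(=O)c2ccccc2)[N:2]=[N:7]1` for the phenylsulfonyl member and `O=C[C@@H:1]1[CH2:9][N:3](c2ccc(Cl)cc2)[N:2]=[N:7]1` for the 4-chlorophenyl member. Its ring of five atoms runs N3, N2, N7, C1, C9 and back to N3. Two bonds are new on the right-hand side: N3-C9 forms, and N7-C1 forms. C9-C1 drops to a single bond, N3-N2 drops to a single bond, and the formal charges on N2 and N7 are gone. No bond between labelled atoms is lost altogether. The group that is changed is the substituent on N3: the phenylsulfonyl member has a phenylsulfonyl group there, bound through its sulfur atom, and the 4-chlorophenyl member has a 4-chlorophenyl group, bound through a ring carbon, with the chlorine para to N3. On both sides of each reaction this group stands directly on N3, itself an atom whose bonds change.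

Reactants and products keep the structures optimised at B3LYP-D3(BJ)/def2-SVP, at whichever level their energy is computed; lower means more negative or less positive, and a lower member is named only where the two differ by more than 1.0 kcal/mol; gas phase and electronic energy are common to the four reaction energies; a reaction energy is, for both members, the difference between the separate, relaxed molecules of the two sides, left-hand side subtracted from right-hand side.

The phenylsulfonyl member has a reaction energy of -24.0 kcal/mol at B3LYP-D3(BJ)/def2-SVP, the 4-chlorophenyl member one of -25.5 kcal/mol, so that the 4-chlorophenyl member lies 1.5 kcal/mol lower.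

At ωB97M-V/def2-TZVP, -26.8 kcal/mol is computed as the reaction energy of the phenylsulfonyl member, -28.0 kcal/mol as that of the 4-chlorophenyl member; the difference comes to 1.2 kcal/mol, and the lower value belongs to the 4-chlorophenyl member.

Run the 4-chlorophenyl member's reaction forwards and the phenylsulfonyl member's backwards, on paper: the energy of that exchange is the 4-chlorophenyl member's reaction energy less the phenylsulfonyl member's.

The phenylsulfonyl member's reaction energy shifts by -2.8 kcal/mol between B3LYP-D3(BJ)/def2-SVP and ωB97M-V/def2-TZVP; the 4-chlorophenyl member's shifts by -2.5 kcal/mol; the difference was -1.5 kcal/mol and becomes -1.2 kcal/mol: a change of 0.3 kcal/mol.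

For this class the count runs over 490 pairs, which draw on 505 reactions: 0.4 kcal/mol is the median size of a difference's change, 2.9 kcal/mol that of a reaction energy's shift; in eight pairs out of ten the change is 0.9 kcal/mol or less; ranking is possible at B3LYP-D3(BJ)/def2-SVP for 350 pairs: at ωB97M-V/def2-TZVP the ranking comes out the same in 297, opposite in 3, too close to call in 50; that count includes this pair.

If the pair is a new one of this class, the difference at B3LYP-D3(BJ)/def2-SVP is kept as the estimate at ωB97M-V/def2-TZVP, with 0.9 kcal/mol either way covering eight cases out of ten; in 297 of the 350 ranked pairs the lower member stays the same; single reaction energies are shifted at least twice as much, 2.9 kcal/mol against 0.4 kcal/mol in the median; what is measured is the change of level, not the error of either level.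

In this pair the difference changes by 0.3 kcal/mol, within the rule's 0.9 kcal/mol; at B3LYP-D3(BJ)/def2-SVP as at ωB97M-V/def2-TZVP, the lower reaction energy belongs to the 4-chlorophenyl member.

How often such an estimate holds was counted on some computed cases of the class; for further cases it may hold less often.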